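The reaction as drawn is `C(CC(=O)O)[CH2:7][c:2]1nc(-c2ncccc2)no1.c1ccc2c(c1)C(=O)[N:5](C2=O)[O:8]>>OC(=O)CC[CH:7][c:2]1nc(no1)-c1ncccc1.c12ccccc2C([N:5]([OH:8])C1=O)=O`. In the substrate, C7 is a methylene carbon bonded to C2 of a five-membered ring with two nitrogens and one oxygen. The other ring carbon carries a pyridine ring, and the chain on C7 ends in a carboxylic acid. In the phthalimide oxyl, O8 sits on N5, the imide nitrogen between the two carbonyl groups. C7-H7 breaks, and H7-O8 forms.

This is a hydrogen atom transfer to the phthalimide N-oxyl radical.

The forecaster was shown the structures, the bonds that change, the method and the questions, but no number. The forecaster pictured the phthalimide oxyl as an electrophilic radical that would take H7 from C7. The forecaster reasoned that the new oxygen-hydrogen bond would be fairly weak for such a bond, roughly matching a benzylic carbon-hydrogen bond. The radical at C7 was expected to gain delocalisation into the carbon-nitrogen double bond of the ring, and the forecaster thought this stabilisation would be less than a phenyl ring gives. The alkyl chain should add slight stabilisation as a secondary centre. The forecaster concluded that the step would be close to thermoneutral, perhaps slightly uphill. The polar effect was thought to work against the reaction. The forecaster argued that the oxyl radical would prefer hydridic, electron-rich hydrogens, whereas it reasoned that the strongly electron-withdrawing ring would remove stabilisation of partial positive charge at C7. This polarity mismatch should raise the barrier above that of a simple benzylic donor. Free energy corrections were expected to add a little to the electronic barrier. For the geometry, the forecaster reasoned that a nearly thermoneutral transfer should have a nearly central transition state. The forecaster thought oxygen-hydrogen bonds intrinsically shorter than carbon-hydrogen bonds, so H7 should sit closer to O8 than to C7. The slightly uphill character should push the transition state marginally late.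

The energies and structures stem from the neural network potential OrbMol v2. The potential stands in for ωB97M-V/def2-TZVPD. Each electronic energy includes a correction from a small network trained on like steps at the potential's target DFT level. For the energies that come next, the zero is the two partners' complex, in gas-phase free energy (298 K, 1 atm, Grimme's treatment of low modes). The computed step has an 8.9 kcal/mol reaction energy from the first minimum to the last, with the products together as one complex. At this level and from this zero, the step is further uphill than the forecaster's guess of close to thermoneutral. The computation yields a barrier that comes to 22.6 kcal/mol. The blind forecast of 18.0 kcal/mol for the barrier turned out 4.6 kcal/mol too low. Only one starting conformer and arrangement of the partners was followed.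

The geometry comes next. The bond from C7 to the ring shows C7-C2 measuring 1.49 Å at the start of the path, a C7-C2 distance of 1.45 Å at the saddle and a C7-C2 distance of 1.40 Å at the product end. On the other partner, the bond from N5 to O8 shows N5-O8 at 1.25 Å in the path's first minimum, an N5-O8 distance of 1.32 Å in the transition state and an N5-O8 distance of 1.37 Å at the end of the path.

Now the C7-H7 bond, which breaks in this step. The substrate has C7-H7 measuring 1.09 Å at the path's start, and the saddle point shows C7-H7 at 1.36 Å in the transition state. The forecast of 1.31 Å for C7-H7 came out 0.05 Å too short.

Now H7-O8, the bond that forms. The product has an H7-O8 distance of 0.97 Å at the path's product end, and the saddle point shows H7-O8 of length 1.18 Å at the transition state. The guess of 1.20 Å for H7-O8 came out 0.02 Å too long. The correction enters the electronic energy only, and the thermal terms are the potential's own.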